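Question: for the rearrangement `N#C[C:6]1([NH2:9])[CH2:2][CH:1]1O>>N#C[C:6](=[CH2:2])[CH:1](O)[NH2:9]`, what barrier and what transition-state geometry would one forecast from the structures alone, and what does the calculation give?

The forecaster thought at once of a three-membered carbon ring that opens while the amino group shifts from one ring carbon to its neighbour. To the forecaster the nitrogen would sit as a bridge over the two carbons between which it shifts. The forecaster reasoned that C1 should become poor in electrons as the ring bond to C2 gives out, and it reasoned that the hydroxyl group on C1 would feed a lone pair into that centre. The forecaster argued that C6 should take up electron density as the nitrogen departs, and it thought that the cyano group on C6 would absorb this density. With help from both sides and an opened ring, the forecaster expected a barrier under what it assumed for ring openings of this kind that have no such help. The forecaster judged that breaking two bonds with the new ones only partly made would keep the cost from being small. For the bridge, the forecaster pictured the nitrogen somewhat closer to C6 than to C1, since it thought that the departing bond would still be partly intact while the new one was only forming. The forecaster assumed that bond making and bond breaking would be about equally advanced, so it expected a central transition state.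

The structures as drawn fix the bookkeeping. In the reactant `N#C[C:6]1([NH2:9])[CH2:2][CH:1]1O`, the ring consists of C1, C2 and C6. C6 bears the cyano group and the amino nitrogen N9, C1 bears the hydroxyl group, and C2 is a methylene carbon. In the product `N#C[C:6](=[CH2:2])[CH:1](O)[NH2:9]`, the ring is open, N9 stands on C1 beside the hydroxyl group, and C2 is the methylene end of a double bond to C6. Between the two pictures C1-N9 forms, C1-C2 breaks, C6-N9 breaks, and C6-C2 rises to a double bond. The reacting atoms C1, C2, C6 and N9 form a ring of four atoms at the saddle point.

The RGD1 data set reports no path followed from this saddle point at a DFT level; it assigned the saddle point to this reaction with a trained classifier. The saddle point and the energies are the set's: electronic energies at B3LYP-D3/TZVP in the gas phase, each side as the set optimised it. Ours, at B3LYP-D3(BJ)/def2-SVP on the set's geometries, are the bond orders (Wiberg, IAO basis) and the IAO charges.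

The geometry of the saddle point comes next, and the calculation gives lengths of 2.14 Å for C1-N9 and 2.38 Å for C1-C2 and 1.74 Å for C6-N9 at the transition state. The bond orders belong beside these distances: the calculation finds a C1-N9 bond order of 0.37, a C6-N9 bond order of 0.55 and a C1-C2 bond order of 0.18. The bond that becomes the alkene shows a C6-C2 bond order of 1.29. On how far each bond to nitrogen has changed: C1-N9 has made 34% of its change in bond order, and C6-N9 has made 46% of its change in bond order. For the ring bond, C1-C2 has made 82% of its change in bond order. Set against the two bonds to nitrogen, at the transition state, C1-N9 is less advanced than C1-C2, and at the transition state, C1-C2 is further along than C6-N9. Bond breaking, chiefly that of C1-C2, thus runs ahead of bond making, whereas the forecaster had assumed them about equally advanced. Over all three, the three forming and breaking bonds have made 54% of their change in bond order on average at the transition state, and the calculation gives a synchronicity of 0.74 at the transition state. The charges speak to the polarisation across the four reacting atoms: the calculation gives a charge of 0.23 e on C1 at the transition state and a charge of 0.07 e on C6. The other two atoms carry a charge of -0.51 e on C2 and a charge of -0.62 e on N9.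

Now the energies. The calculation gives a barrier above the reactant that comes to 65.4 kcal/mol. Between reactant and product it gives a reaction energy of -15.9 kcal/mol. For the back reaction it gives a reverse barrier of 81.3 kcal/mol above the product.

The verdicts come item by item. On the height of the barrier: the blind forecast of 52.0 kcal/mol for the barrier lies 13.4 kcal/mol under the calculated value. On the forming bond to nitrogen: the blind forecast of 2.05 Å for C1-N9 at the transition state is 0.09 Å shorter than the calculated value and counts as a hit. On the breaking bond to nitrogen: the forecast of 1.85 Å for C6-N9 is 0.11 Å longer than the calculated value and counts as a hit. On the position of the saddle point: the blind forecast that the transition state would be central holds: the saddle point is central.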